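The forecaster could see the structures of the step, `FC(F)(F)[C:5]#[N+:7][S-:3].CC(=O)[C:2]#[CH:6]>>CC(=O)[c:2]1[c:5](C(F)(F)F)[n:7][s:3][cH:6]1`, together with the bonds that change, the level and the medium. Every number of the calculation stayed hidden from it, so what it could offer was reasoning from the drawing alone. The step drawn here, read from left to right, is a 1,3-dipolar cycloaddition of a nitrile sulfide to an alkyne. Partner A is `FC(F)(F)[C:5]#[N+:7][S-:3]`, which bears S3, C5 and N7, and partner B is `[CH:6]#[C:2]C(C)=O`, which bears C2 and C6. The acetyl group stands on C2, the trifluoromethyl group stands on C5, and C6 carries a hydrogen. The drawn product holds a five-membered ring. Two bonds form to close it, C5-C2 and S3-C6.

What has to be known? Three things: how high the barrier stands, how long the two forming bonds are at the transition state, and where on the path that transition state lies. A reader with only the drawing has to start from the partners themselves.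

The forecaster reasoned that two electron-poor partners would be a mismatch that should raise the barrier somewhat. It judged that the intrinsic reactivity of the dipole would limit that rise. For the distances, the forecaster argued that a sulfur-carbon single bond should be longer by nature than a carbon-carbon one. It concluded that the two forming distances should end up close in number. The forecaster pictured a fragile, high-energy dipole building an aromatic ring, and it expected a strongly exothermic step. Such a step should reach its transition state early, with both forming bonds still long.

Now the numbers, beginning with the height. Unless something else is named, an energy here is an electronic energy at ωB97M-V/def2-TZVP on geometries from B3LYP-D3(BJ)/def2-SVP in the gas phase, and a barrier is counted from the complex of the two partners. The calculation gives a 10.2 kcal/mol barrier in electronic energy above the complex of the two partners at ωB97M-V/def2-TZVP//B3LYP-D3(BJ)/def2-SVP in the gas phase. The blind forecast of 13.0 kcal/mol for the barrier in electronic energy above the complex of the two partners at ωB97M-V/def2-TZVP//B3LYP-D3(BJ)/def2-SVP in the gas phase came out 2.8 kcal/mol too high. The other energy to ask for is a reaction energy in electronic energy between the minima at the two ends of the path at ωB97M-V/def2-TZVP//B3LYP-D3(BJ)/def2-SVP in the gas phase that comes to -93.1 kcal/mol.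

Is this one saddle point on one path? The saddle point has a single imaginary frequency of 311i cm-1, and along the path the bonds change in one stage. Which motion does that mode carry? In it, C5-C2 makes up 73% of the stretching of the two forming bonds in the imaginary mode, and S3-C6 makes up 27% of the stretching of the two forming bonds in the imaginary mode. And which pairing of frontier orbitals has the narrower gap? The gap from the HOMO of partner A to the LUMO of partner B at B3LYP-D3(BJ)/def2-SVP, 5.1 eV, is smaller than the gap from the HOMO of partner B to the LUMO of partner A at B3LYP-D3(BJ)/def2-SVP, 5.7 eV.

Next, the geometry of the saddle point, one bond at a time. The optimised structure has C5-C2 measuring 2.37 Å at the transition state. The forecast of 2.35 Å for C5-C2 came out 0.02 Å too short, which counts as a hit. At the other end of the path stands C5-C2 measuring 1.45 Å at the product end of the path. The sulfur side needs the same two questions. The same structure shows S3-C6 measuring 2.75 Å at the transition state. The forecast of 2.30 Å for S3-C6 came out 0.45 Å too short. The finished ring then has S3-C6 measuring 1.71 Å at the product end of the path.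

A distance by itself leaves open how much bonding is present, so the last question needs another measure. By bond order is meant the Wiberg bond order in the IAO basis, by charge the IAO charge, at B3LYP-D3(BJ)/def2-SVP. The two forming bonds carry a bond order of 0.20 for C5-C2 at the transition state and a bond order of 0.22 for S3-C6. The two triple bonds of the partners stand at a bond order of 2.20 for C5-N7 and a bond order of 2.61 for C2-C6. How much charge has crossed between the partners by this point? In the calculation, partner A has given up 0.05 e of charge at the transition state, and partner B has taken up 0.05 e of charge at the transition state. What remains is the position on the path, read bond by bond. Here C5-C2 has covered 16% of the way to its product bond order at the transition state, and S3-C6 has covered 18% of the way to its product bond order. On average the two forming bonds stand at 17% of their change in bond order. The blind forecast that the transition state would be early holds: this is an early transition state.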